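The forecaster had the two drawn structures, the list of bonds that change, and the method; it had no geometry and no energy. The starting material is `CC(C)(C=O)C=C=O`, and with labels on the reacting atoms it reads `C[C:4](C)(C=[C:7]=[O:6])[CH:3]=O`. C4 is the quaternary carbon. It carries two methyl groups, the formyl carbon C3, and a side chain that ends in the cumulated unit of C7 and O6. The product is `C[C:4]1(C)C=[C:7]1[O:6][CH:3]=O`, a three-membered ring with a double bond inside it and a formate group hanging from a ring carbon through oxygen. Reading one drawing against the other, C4-C3 breaks, C3-O6 forms, and C4-C7 forms. The formyl group therefore moves from carbon to oxygen, and the ring is made in the same step. C7-O6 drops to a single bond.

From these drawings the forecaster reasoned that the three changes could happen at once around a small cycle of C3, C4, C7 and O6. The forecaster judged the product to be much the poorer of the two in energy, since a three-membered ring with an internal double bond should be costly. It reasoned that the new ester linkage would pay back only part of that cost. A step that climbs so steeply should, in the forecaster's view, have a transition state that looks like the product. It therefore expected C4-C3 to be stretched well beyond a normal single bond there, and it expected C3-O6 to be still longer than an ester bond yet already bonding. For the barrier, the forecaster thought the cost of the ring and of an awkward four-centre shift would have to be paid, and it expected the ester formation to give some of that back.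

Now to the optimised structures. At the saddle point the reacting atoms form a ring of four atoms, and the path has a single stage. The vibration that carries the molecule over the top has a single imaginary frequency of 620i cm-1. The bond that has to go comes up next. The starting geometry has C4-C3 at 1.53 Å at the reactant end of the path, and the saddle point has C4-C3 at 2.19 Å at the transition state. On that distance, the forecast of 2.10 Å for C4-C3 was 0.09 Å too short, which counts as a hit. The formyl carbon is meanwhile reaching for oxygen, and the saddle point shows C3-O6 at 1.80 Å, against C3-O6 at 1.36 Å at the product end of the path. The blind forecast of 1.90 Å for C3-O6 at the transition state was 0.10 Å too long, which counts as a hit. The ring-closing contact stands as C4-C7 at 1.75 Å and ends as C4-C7 at 1.48 Å at the product end of the path.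

Distances are one view of the saddle point, and the bonding is another. A word on definitions: bond orders are Wiberg bond orders in the IAO basis and charges are IAO charges. By that count the saddle point carries a bond order of 0.30 for C4-C3 at the transition state and a bond order of 0.40 for C3-O6. The ring-closing bond has a bond order of 0.49 for C4-C7, and the old cumulene linkage shows a bond order of 1.34 for C7-O6. Set against the whole journey of each bond, C4-C3 stands at 68% of its change in bond order, while C3-O6 stands at 38% of its change in bond order. For the third bond, C4-C7 stands at 50% of its change in bond order. Over the set, the three forming and breaking bonds have made 52% of their change in bond order on average. As to where the saddle point lies along the way, the blind forecast that the transition state would be late does not hold: the saddle point is central.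

What remains is the energy, and the convention comes with it: what follows is electronic energy at B3LYP-D3(BJ)/def2-SVP in the gas phase wherever nothing else is named, with each barrier counted from the minimum at the reactant end of the path. The two ends of the path are separated by a reaction energy in electronic energy between the minima at the two ends of the path at B3LYP-D3(BJ)/def2-SVP in the gas phase that comes to 33.2 kcal/mol. Single points on the same geometries offer a 76.2 kcal/mol barrier in electronic energy above the minimum at the reactant end of the path at M06-2X/def2-TZVP//B3LYP-D3(BJ)/def2-SVP in the gas phase. A second functional returns a 78.5 kcal/mol barrier in electronic energy above the minimum at the reactant end of the path at ωB97M-V/def2-TZVP//B3LYP-D3(BJ)/def2-SVP in the gas phase. The climb on the surface where the geometries were optimised is a 78.3 kcal/mol barrier in electronic energy above the minimum at the reactant end of the path at B3LYP-D3(BJ)/def2-SVP in the gas phase. Against that figure, the blind forecast of 45.0 kcal/mol for the barrier in electronic energy above the minimum at the reactant end of the path at B3LYP-D3(BJ)/def2-SVP in the gas phase was 33.3 kcal/mol too low.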